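`[N:1]([c:2]1sc2c([n:6]1)ccc(c2)O)([CH3:7])[C:3]([c:4]1cc(O)c(F)cc1)=[O:5]`

On one side of the moving bond, C3 carries the carbonyl oxygen O5 and, through C4, a phenyl ring bearing a fluorine and a hydroxyl. On the other side, N1 carries the methyl C7 and C2, the ring carbon of a hydroxybenzothiazole, which sits between the ring sulfur and N6. Here is the whole molecule: `[N:1]([c:2]1sc2c([n:6]1)ccc(c2)O)([CH3:7])[C:3]([c:4]1cc(O)c(F)cc1)=[O:5]`. The moving part is C3-N1. No bond forms or breaks: this is a rotation about the bond from carbon to nitrogen of an N-aryl amide. All the numbers below come from one source. Energies and geometries stem from OrbMol v2 (a neural network potential).

The forecast came first, and it was blind: the forecaster had the drawing, the type of step and a note on the start, and no number, and reasoned that turning C3-N1 cost mainly the loss of donation from the nitrogen lone pair into the carbonyl. The electron-poor benzothiazole, the forecaster thought, competed for that same lone pair through its imine-like carbon C2, weakening the amide link at the start, and at the transition state the lone pair could still feed that ring after leaving the carbonyl, so the barrier was judged to lie below that of a simple amide. Donation from the aryl group on C3 and relief of strain among the methyl and the rings on twisting were counted as further help. At the start the forecaster pictured the heterocycle on the oxygen side, lying almost in plane with the amide, its sulfur facing O5 in an attractive contact, while the methyl pushed the aryl ring out of plane. At the end the rings were taken to face each other with C7 beside O5, a comfortable stack that still gave up the contact between sulfur and oxygen and some planarity, so that form was judged a little higher. The axis, finally, was pictured stretching at the transition state toward a single bond.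

Barriers start from the starting form, as gas-phase electronic energy, save where noted. The computation finds a 10.7 kcal/mol barrier in electronic energy. The path started from one initial conformer. The same path carries a barrier of 10.0 kcal/mol in free energy (298 K, one atmosphere, low modes after Grimme). The profile also holds a barrier of 8.6 kcal/mol in electronic energy for the way back. The second minimum sits 2.1 kcal/mol above the first in electronic energy. In free energy at 298 K the end lies at 1.3 kcal/mol against the start.

Now the geometry, starting from the oxygen. The side of O5 is held by C2 at the start and by C7 at the end. The torsion angle O5-C3-N1-C7 passes from about 165° at the start to 73° in the transition structure and to about 10° at the end. At the saddle point the torsion angle O5-C3-N1-C2 comes to -69°; it is about -10° at the start and about -155° at the end. At the saddle point both groups on N1 lean toward O5, one on each face of the carbonyl plane. Next, the axis and its nitrogen. C3-N1 is 1.38 Å at the start, 1.45 Å in the transition state and 1.38 Å at the end. The sum of the three bond angles at N1 goes from 360° at the start to about 350° at the saddle point and to 359° at the end. The neighbours join in too. The group joined through C3-C4 turns as well. At the start C3-C4 is 1.50 Å, at the transition state 1.49 Å, at the end 1.50 Å. A turn about N1-C2 comes with the motion. The twist about N1-C2 (zero when flat) goes from about 10° at the start to about 10° at the transition state and to about 45° at the end.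

One other path deserves a line. Just one of the two ways over the top was followed. A word on the origin of the numbers comes next. OrbMol v2 imitates ωB97M-V with def2-TZVPD. Now the scorecard for the forecast, energies first. The guess for the barrier in electronic energy, 12.0 kcal/mol, lay 1.3 kcal/mol too high. The guess for end minus start in electronic energy, 1.5 kcal/mol, was 0.6 kcal/mol too low. Last comes the bond itself. The guess of 1.45 Å for the axis at the transition state met the computed value.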